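`c1coc([C@@H:7]2[CH:3]=[CH:2][CH2:8][N:9]=[N:6]2)c1`

Notes to self, reading the drawing: C7 carries a furyl group, bonded through the furan carbon next to the ring oxygen, plus one hydrogen, and C8 carries two hydrogens, in `c1coc([C@@H:7]2[CH:3]=[CH:2][CH2:8][N:9]=[N:6]2)c1>>c1coc(/[CH:7]=[CH:3]\[CH:2]=[CH2:8])c1.[N:6]#[N:9]`. As drawn, from left to right, this step is a retro-Diels-Alder loss of dinitrogen from a 3,6-dihydropyridazine to a diene.

The left side is one molecule, a six-membered ring holding two neighbouring nitrogens and one carbon-carbon double bond. By labels the ring runs C7, C3, C2, C8, N9, N6; C3-C2 and N9-N6 are drawn double, the other ring bonds single. N6 and N9 bear no substituent, and C7 is a stereocentre as drawn. The right side is two separate molecules. One is a furyl-substituted butadiene, an open chain C7, C3, C2, C8 with the furyl group on C7 and a methylene end at C8. The other is dinitrogen, made of N6 and N9. C7-N6 breaks and C8-N9 breaks. C7-C3 rises to a double bond, drawn cis, with the furyl group and C2 on the same side. C2-C8 rises to a double bond. C3-C2 drops to a single bond. N9-N6 rises to a triple bond. No new pair of atoms gets bonded on the product side.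

Electronic energies in the gas phase are used throughout; by reaction energy is meant the difference between the separate, relaxed molecules of the two sides; the geometries come from B3LYP-D3(BJ)/def2-SVP and stay the same at both levels. The reaction energy of this step is -39.7 kcal/mol at B3LYP-D3(BJ)/def2-SVP, -41.3 kcal/mol at ωB97M-V/def2-TZVP: the reaction energy shifts by -1.6 kcal/mol. Among the 345 steps counted for this class, the median shift is -5.0 kcal/mol and eight of ten fall between -6.5 kcal/mol and -3.4 kcal/mol; this step is among those counted and lies over that span. Given a further step of the class, the estimate of the reaction energy at ωB97M-V/def2-TZVP is the value at B3LYP-D3(BJ)/def2-SVP less 5.0 kcal/mol, give or take 1.6 kcal/mol, as far as that span reaches from the median; it is the shift's spread that the margin measures: how near either level comes to the true value is another matter. This step by the rule: -39.7 kcal/mol less 5.0 kcal/mol comes to -44.7 kcal/mol; the calculation at ωB97M-V/def2-TZVP has -41.3 kcal/mol, a gap of 3.4 kcal/mol, outside the margin.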